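`C[C@H:9](c1ccoc1)[OH:3].C1C[C:6](=[O:1])C1>>C[C:9](c1ccoc1)=[O:3].C1C[CH:6]([OH:1])C1`

`COC[C@@H:9](C)[OH:3].C1C[C:6](=[O:1])C1>>COC[C:9](C)=[O:3].C1C[CH:6]([OH:1])C1`

Each of the two reactions drawn here, read from left to right, is an uncatalysed transfer of two hydrogens from an alcohol to a carbonyl group.

Swap one group on C9 and the 3-furyl member becomes the methoxymethyl member. In the 3-furyl member, C9 carries a furan ring of five atoms, four carbons and one oxygen, joined to C9 through a ring carbon. In the methoxymethyl member, C9 carries a methylene that bears a methoxy group. The changed group is bonded straight to a reacting atom: C9 is the carbon that gives up H9. C9 also holds a methyl group and the hydroxyl oxygen O3, which carries H3, in both alcohols. The partner in both is cyclobutanone, a ketone in a four-membered ring. Its carbonyl carbon is C6 and its carbonyl oxygen is O1. Two bonds break and two form. H9-C9 breaks and H9-C6 forms, so H9 passes from carbon to carbon. O3-H3 breaks and H3-O1 forms, so H3 passes from oxygen to oxygen. C9-O3 rises to a double bond, and C6-O1 drops to a single bond. The 3-furyl member gives the methyl ketone carrying the 3-furyl group, the methoxymethyl member gives the methyl ketone carrying the methoxymethyl group, and cyclobutanone becomes cyclobutanol in both.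

At 1.0 kcal/mol or less a gap counts as too close to call; electronic energy and the gas phase hold for every barrier here; the energies at both levels rest on the geometries optimised at B3LYP-D3(BJ)/def2-SVP; a barrier means, for both members, the height above the separated molecules. The 3-furyl member comes to a barrier of 17.7 kcal/mol at B3LYP-D3(BJ)/def2-SVP, the methoxymethyl member to one of 20.7 kcal/mol; the gap is 3.0 kcal/mol, and the lower barrier is the 3-furyl member's. At B3LYP-D3(BJ)/def2-TZVP, the 3-furyl member has a barrier of 22.4 kcal/mol and the methoxymethyl member one of 26.2 kcal/mol; the 3-furyl member's is the lower by 3.8 kcal/mol. The 3-furyl member's barrier moves by +4.7 kcal/mol from B3LYP-D3(BJ)/def2-SVP to B3LYP-D3(BJ)/def2-TZVP, the methoxymethyl member's by +5.5 kcal/mol: the gap (the methoxymethyl member's barrier less the 3-furyl member's) goes from +3.0 kcal/mol to +3.8 kcal/mol and so moves by 0.8 kcal/mol. Over 250 counted pairs, made of 226 reactions of this class, a gap moves by 0.4 kcal/mol in the median where a barrier moves by 5.5 kcal/mol (sizes alone), and by 0.8 kcal/mol or less in eight pairs of ten; counted over the 136 pairs whose gap is called at B3LYP-D3(BJ)/def2-SVP: the same order at B3LYP-D3(BJ)/def2-TZVP in 104, the other order in none, too close to call in 32; the count holds this pair too. With a further pair of the class in view, the gap at B3LYP-D3(BJ)/def2-TZVP is usually found within 0.8 kcal/mol of the gap at B3LYP-D3(BJ)/def2-SVP; a single barrier is another matter: its median move, 5.5 kcal/mol, is at least twice the gap's, 0.4 kcal/mol; these numbers leave aside how near either level comes to the truth. This pair's own move of the gap, 0.8 kcal/mol, lies within the 0.8 kcal/mol of eight in ten; the pair's order holds: the 3-furyl member has the lower barrier at B3LYP-D3(BJ)/def2-SVP and at B3LYP-D3(BJ)/def2-TZVP.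

How often such an estimate holds was counted on some computed cases of the class; for further cases it may hold less often.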